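Question: how do a four-ring cleavage and a chain fragmentation with a hydrogen shift stand side by side, read from the drawn structures onward to what the calculation finds?

The first reaction is `O=[C:12]1[N:13](O)[CH2:14][CH2:6]1>>[CH2:6]=[CH2:14].O=[C:12]=[N:13]O`, and the second reaction is `[H]/[N:7]=[CH:11]/[C:9](=C)[C:3](C)(O)[NH2:1]>>[H]/[N:1]=[C:3](\C)O.C=[C:9]=[CH:11][NH2:7]`.

What goes into the first reaction is a single molecule, `O=[C:12]1[N:13](O)[CH2:14][CH2:6]1`. It is a lactam with a ring of four atoms: the carbonyl carbon C12, the nitrogen N13 and the two methylene carbons C14 and C6. C12 bears the carbonyl oxygen outside the ring, and N13 bears a hydroxyl group. Counted off the drawing, the bonds to hydrogen are five: two on each methylene carbon and one in the hydroxyl group. Two ring bonds that share no atom are cut: C6-C12 breaks, and C14-N13 breaks. The two ring bonds that remain change their order: C14-C6 rises to a double bond, and N13-C12 rises to a double bond. Nothing new is joined, and every hydrogen stays on the atom that held it at the start. The atoms whose bonds change are C6, C12, N13 and C14, and at the saddle point they form a ring of four atoms. At the end stand two molecules. One is ethene, `[CH2:6]=[CH2:14]`, made of the two methylene carbons. The other is `O=[C:12]=[N:13]O`, an isocyanate whose nitrogen still bears the hydroxyl group; its carbon C12 now holds two double bonds, one to oxygen and one to N13. The ring is gone, and a carbon-carbon double bond and a cumulated unit of three atoms are there in its place.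

The level is ωB97M-V/def2-TZVP on geometries from B3LYP-D3(BJ)/def2-SVP in the gas phase throughout; each barrier is counted from the minimum at the reactant end of the path. Zero-point and thermal terms come from a frequency calculation at B3LYP-D3(BJ)/def2-SVP, at 298.15 K. For the first reaction, in kcal/mol: 49.7 in electronic energy, 47.1 with zero-point energy, 47.3 as an enthalpy, 46.9 as a free energy (harmonic, 1 atm), 46.9 as a free energy (low modes after Grimme, 1 M).

What goes into the second reaction is again a single molecule, `[H]/[N:7]=[CH:11]/[C:9](=C)[C:3](C)(O)[NH2:1]`, this time an open chain. C3 is a saturated carbon with four different neighbours: a methyl group, a hydroxyl group, the amino nitrogen N1 and the carbon C9. N1 bears two hydrogens, and one of them is H1. C9 holds a double bond to a terminal methylene group and a single bond to C11, the carbon of an imine whose nitrogen N7 bears one hydrogen. Counted off the drawing, the bonds to hydrogen are ten: three in the methyl group, two on the amino nitrogen, two on the methylene end, and one each on the hydroxyl oxygen, on C11 and on N7. H1 goes from one nitrogen to the other: N1-H1 breaks, and N7-H1 forms. The chain is cut in the same step: C3-C9 breaks. Three bonds change their order around these: C3-N1 rises to a double bond, C11-C9 rises to a double bond, and N7-C11 drops to a single bond. The atoms H1, N1, C3, C9, C11 and N7 form a ring of six atoms at the saddle point. At the end stand `[H]/[N:1]=[C:3](\C)O`, in which C3 keeps its methyl and hydroxyl groups and is now the carbon of an imine, and `C=[C:9]=[CH:11][NH2:7]`, an allene with an amino group on C11. The amino group on C3 and the imine at C11 have traded roles, and C9 has become the middle carbon of two cumulated double bonds.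

From electronic energy to free energy, the second reaction's barrier in kcal/mol reads 50.8 (electronic energy), 46.1 (zero-point energy added), 46.3 (enthalpy), 45.7 (free energy, harmonic, 1 atm), 45.8 (free energy, low modes after Grimme, 1 M).

Moving the standard state from 1 atm to 1 M leaves both free-energy barriers as they are: in each reaction one species goes in and one saddle point comes out. Apart from the standard state, the last step moves the first reaction's barrier by about 0.0 and the second's by about 0.0 kcal/mol: the low modes' treatment after Grimme.

Now the two drawings side by side. Each starting molecule contains nitrogen and a hydroxyl group that is left untouched, on nitrogen in the lactam and on carbon in the chain. Each fragmentation cuts two bonds and leaves one product with cumulated double bonds, an isocyanate in one case and an allene in the other. The differences are many: a ring against an open chain, a carbonyl group against an imine and a methylene end, a ring of four against a ring of six at the saddle point, and a new bond to nitrogen in the chain alone. On the count of molecules and on the part of hydrogen, one or more of the bonds that form or break in the second reaction end at a hydrogen atom, in the first reaction none does; both start from one molecule and end as more than one.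

For the ring cleavage and the chain fragmentation, the calculation finds that the second reaction's barrier is the higher by 1.1 kcal/mol in electronic energy and the lower by 1.1 kcal/mol in free energy (low modes after Grimme, 1 M): the two have changed places. Computed for the lactam and for the amino alcohol chain, zero-point energy shifts the second reaction's barrier by -4.7 and the first reaction's by -2.6 kcal/mol; 2.1 kcal/mol lies between the two steps, and the lower one is the second reaction's. With the bonds to hydrogen counted off the drawings, the first reaction has five modes above 2,500 cm-1 in the reactant and five at the saddle point; the second has ten and nine; in both the first count equals the number of bonds to hydrogen atoms. Sorted by wavenumber, the modes above 2,500 cm-1 move the first reaction's barrier by +0.8 and the second's by -5.0 kcal/mol: the second reaction's part is the lower by 5.8 kcal/mol; all other modes together move the first's by -3.4 and the second's by +0.3 kcal/mol. Here, as in 78 of 100 pairs of this kind, the reaction with a hydrogen among the atoms whose bonds form or break has the lower zero-point step. The modes above 2,500 cm-1 are the stretches of the bonds to hydrogen; in the second reaction the hydrogen whose bond breaks has no such stretch at the saddle point, and that stretch's zero-point energy comes off the barrier. Placed among computed cleavages of its own sort, the first reaction's zero-point step, -2.6 kcal/mol, lies between the first and the last tenth of the 2,894 reactions from one molecule with no hydrogen among the atoms whose bonds form or break, whose changing bonds close a ring of four: median -1.9, first and last tenth -3.3 and -0.8 kcal/mol. Likewise, among hydrogen shifts between two nitrogens, the second reaction's zero-point step, -4.7 kcal/mol, lies below the first tenth of the 276 reactions from one molecule, where a hydrogen goes from nitrogen to nitrogen: median -3.5, first and last tenth -4.4 and -2.5 kcal/mol.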